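On the reacting atoms of `C=[CH:9]/[N+:2](=C\N)[O-:3]>>C=[CH:9][O:3]/[N:2]=C/N` sit a vinyl group and an oxygen with a formal negative charge, both on one nitrogen. The steps classed with this one are steps that start from one molecule, taken from a public data set and computed anew; they share one pattern of bonds with it: a carbon-oxygen bond forms and a carbon-nitrogen bond breaks. Of a structure only the changing bonds, and which of them have an atom in common, decide on membership; 10 non-hydrogen atoms is the largest member's size.

What is the reactant? It is a nitrone with a vinyl group on nitrogen. N2 carries the formal positive charge and has three neighbours: C9, O3 and a carbon joined to it by a double bond. That carbon bears an amino group and one hydrogen. O3 has N2 as its single neighbour.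

What does C9 hold? C9 is the inner carbon of the vinyl group: it bears one hydrogen and is double-bonded to a terminal methylene carbon.

Which bonds change? C9-N2 breaks and C9-O3 forms. Both bonds end at C9, and N2 and O3 are neighbours, so the vinyl group passes from nitrogen to the adjacent oxygen as drawn.

What is new in the product? The product, `C=[CH:9][O:3]/[N:2]=C/N`, is neutral: through the new C9-O3 bond, O3 now links the vinyl group to N2, and N2 has two neighbours, O3 and its doubly bonded carbon.

Both barriers are electronic energies in the gas phase, counted from the minimum at the reactant end of the path, on geometries from B3LYP-D3(BJ)/def2-SVP. 44.8 kcal/mol at B3LYP-D3(BJ)/def2-SVP, 43.8 kcal/mol at ωB97M-V/def2-TZVP: this step's barrier moves by -1.0 kcal/mol between the two. For that change the class's median is +0.6 kcal/mol over 145 steps computed alike; eight of ten lie between -2.4 kcal/mol and +2.8 kcal/mol; this step lies inside that span. A median move of +0.6 kcal/mol is less than the scatter around it: the allowance counts for more than the median; take the barrier at B3LYP-D3(BJ)/def2-SVP of a next step computed alike and add the median of its class; the barrier at ωB97M-V/def2-TZVP should lie within 3.0 kcal/mol of that: eight of ten or more of the counted steps lay inside. If nothing is added, this step's barrier at B3LYP-D3(BJ)/def2-SVP is 1.0 kcal/mol off the one at ωB97M-V/def2-TZVP; once the median is added the distance is 1.6 kcal/mol (the sum: 45.4 kcal/mol): within the allowance; here the barrier at B3LYP-D3(BJ)/def2-SVP taken as it is lies nearer than the sum. This step is itself among the 145 steps counted.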